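`C/[C:8](=[N:1]\C1OCCO1)[O:6][c:4]1ccccc1`

In the reactant, C8 carries a methyl group, a double bond to N1 and a single bond to O6. O6 is joined to the phenyl ring through the ring carbon C4, and N1 bears a cyclic acetal-type substituent. That substituent is a five-membered ring holding two oxygen atoms, and its one carbon between those oxygens is the point of attachment.

The step is drawn as `C/[C:8](=[N:1]\C1OCCO1)[O:6][c:4]1ccccc1>>C[C:8]([N:1](C1OCCO1)[c:4]1ccccc1)=[O:6]`. The step drawn here, read from left to right, is a Chapman rearrangement. C4-N1 forms and C4-O6 breaks. In the drawing, O6-C8 rises to a double bond and C8-N1 drops to a single bond.

The forecaster reasoned that the nitrogen lone pair would attack C4 while O6 left that same carbon. It argued that C4 would have to take on a partly tetrahedral shape at the saddle, and this should raise the barrier. The forecaster thought that the two ring oxygens on the nitrogen substituent would weaken the attack slightly. The phenyl ring would give C4 no special help, since it carries no activating group. The forecaster reasoned that C4-N1 would form earlier than C4-O6 breaks, because addition at C4 should be what lets O6 leave. The forecaster argued that the large driving force would leave the transition state central. It pictured a single passage over one saddle with no intermediate.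

Unless something else is named, an energy here is an electronic energy at B3LYP-D3(BJ)/def2-SVP in the gas phase, and a barrier is counted from the minimum at the reactant end of the path. By bond order is meant the Wiberg bond order in the IAO basis.

How high is the saddle? The calculation gives a barrier in electronic energy above the minimum at the reactant end of the path at B3LYP-D3(BJ)/def2-SVP in the gas phase that comes to 40.7 kcal/mol, beside a barrier in electronic energy above the minimum at the reactant end of the path at ωB97M-V/def2-TZVP//B3LYP-D3(BJ)/def2-SVP in the gas phase that comes to 41.4 kcal/mol. The blind forecast of 42.0 kcal/mol for the barrier in electronic energy above the minimum at the reactant end of the path at B3LYP-D3(BJ)/def2-SVP in the gas phase came out 1.3 kcal/mol too high, which counts as a hit.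

Where does the transition state lie? The transition state comes at 49% of the stretch of the path in which the bonds change. Around C4, 50% into the stretch of the path in which the bonds change, the electronic energy at B3LYP-D3(BJ)/def2-SVP in the gas phase stands at 40.7 kcal/mol above the minimum at the reactant end of the path; C4-N1 is 1.82 Å long (bond order 0.53), C4-O6 is 1.74 Å long (0.54). As to its position, the blind forecast that the transition state would be central holds: judged by how far the bond changes have come, the transition state is central.

Do the bonds change together or one after the other? C4-N1 reaches half of its change at 48% of the stretch of the path in which the bonds change, and C4-O6 reaches half of its change at 54% of that stretch. The blind forecast that C4-N1 would change before C4-O6 along the path has the numbers leaning its way: they put C4-N1 ahead, though not by enough on every measure for a firm call. For the shape of the path, the forecast that the path would run in one stage holds: along the path the bonds change in one stage.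

What do the bonds at C4 look like further along? 97% into the stretch of the path in which the bonds change, the electronic energy at B3LYP-D3(BJ)/def2-SVP in the gas phase stands at 8.7 kcal/mol above the minimum at the reactant end of the path; C4-N1 is 1.52 Å long (bond order 0.93), C4-O6 is 2.16 Å long (0.07). At 97% of that stretch the path is not yet at its end: the energy there lies 27.7 kcal/mol above the minimum at the product end of the path. The step carries a -19.0 kcal/mol reaction energy in electronic energy between the minima at the two ends of the path at B3LYP-D3(BJ)/def2-SVP in the gas phase.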